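Student: What happens when this amine borane meets carbon dioxide, and how high is the barrier?

Tutor: Start with what the drawing tells you. The first partner is `c1ccc(C[NH2+:5][BH3-:4])cc1`. Its benzene ring has six carbons and stays as drawn on both sides of the step. A methylene group links that ring to N5, which also carries H5 and another hydrogen. Next to N5 sits B4, which holds H4 and two other hydrogens. N5 has a formal positive charge and B4 a formal negative one. The second partner is `O=[C:3]=[O:8]`, in which C3 stands between two oxygens with a double bond to each, and O8 is one of these oxygens.

With the same labels, the whole step is `c1ccc(C[NH2+:5][BH3-:4])cc1.O=[C:3]=[O:8]>>c1ccc(C[NH:5][BH2:4])cc1.O=[CH:3][OH:8]`.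

As drawn, from left to right, this step is a transfer of two hydrogens from an amine borane to carbon dioxide.

Compare the two sides atom by atom. H4 belongs to B4 on the left and to C3 on the right. H5 belongs to N5 on the left and to O8 on the right. So two bonds form, H4-C3 and H5-O8, and two break, B4-H4 and H5-N5. C3-O8 drops to a single bond, while the other oxygen keeps its double bond to C3. On the right, the formal charges are gone, and B4 and N5 are still joined to each other.

Now for the numbers. What follows is electronic energy at B3LYP-D3(BJ)/def2-SVP in the gas phase wherever nothing else is named, with each barrier counted from the complex of the two partners. Also, by bond order is meant the Wiberg bond order in the IAO basis.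

Look at the four bonds around H4 and H5 on the climb. At 49% of the stretch of the path in which the bonds change the electronic energy at B3LYP-D3(BJ)/def2-SVP in the gas phase is 22.1 kcal/mol above the complex of the two partners, with H5-O8 at 1.29 Å (bond order 0.35), H4-C3 at 1.25 Å (0.58), H5-N5 at 1.20 Å (0.52), B4-H4 at 1.52 Å (0.35).

Where does the transition state lie? The transition state lies at 51% of the stretch of the path in which the bonds change.

How far have the bond changes come at the transition state? Judged by how far the bond changes have come at the transition state, 58% on average (under 40% early, over 60% late), the transition state is central; the per cent of the stretch says where it lies on the way, which is another measure.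

How high is the climb? In the calculation the path has a barrier of 22.3 kcal/mol in electronic energy above the complex of the two partners at B3LYP-D3(BJ)/def2-SVP in the gas phase. Beside it stands a barrier of 27.6 kcal/mol in electronic energy above the complex of the two partners at ωB97M-V/def2-TZVP//B3LYP-D3(BJ)/def2-SVP in the gas phase.

The path has a single stage.

Then return to H4-C3 and H5-O8, the two new bonds, and to B4-H4 and H5-N5, the two old ones. At 100% of the stretch of the path in which the bonds change the electronic energy at B3LYP-D3(BJ)/def2-SVP in the gas phase is 9.8 kcal/mol above the complex of the two partners, with H5-O8 at 0.99 Å (bond order 0.76), H4-C3 at 1.12 Å (0.85), H5-N5 at 1.85 Å (0.09), B4-H4 at 1.96 Å (0.06).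

The point at 100% of that stretch is not the path's end: its energy stands 5.1 kcal/mol above the minimum at the product end of the path. The calculation gives a reaction energy in electronic energy between the minima at the two ends of the path at B3LYP-D3(BJ)/def2-SVP in the gas phase that comes to 4.7 kcal/mol.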